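Start at the reactant end of the path, with every bond still as drawn on the left: `CCOC(=O)c1ccc([C:4]2=[CH:6][C:3](=[O:2])[C:1](=[O:10])[O:5]2)cc1>>CCOC(=O)c1ccc([C:4]([CH:6]=[C:3]=[O:2])=[O:5])cc1.[C-:1]#[O+:10]`. As drawn, from left to right, this step is a loss of carbon monoxide from a furan-2,3-dione to an alpha-oxoketene.

Reactant first. The furan-2,3-dione holds a five-membered ring of four carbons and one oxygen. Going round it by labels: O5 is bonded to C4 and to C1; C1 carries the oxygen O10 outside the ring and is bonded to C3; C3 carries the oxygen O2 outside the ring and is bonded to C6; and C6 is double-bonded to C4, which brings the circuit back to the start. So C1 and C3 are neighbouring carbonyl carbons, and C1 is also bonded to the ring oxygen, which makes it the carbonyl carbon of a cyclic ester link. C6 is the one ring atom with a hydrogen on it. C4 carries the only substituent on the ring: a benzene ring with an ethyl ester group para to C4. That ester group is attached to the benzene ring and to none of the reacting atoms.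

Now the bond changes. Two bonds break, O5-C1 and C1-C3. Both belong to C1, so that carbon leaves the ring with O10 still on it, as carbon monoxide, the other product. C1-O10 is drawn as a double bond in the reactant and as a triple bond in carbon monoxide, where C1 has a formal minus charge and O10 a formal plus charge. As drawn, no new bond appears between atoms that were unbonded; the remaining changes are all within the atoms that stay behind. O5-C4 rises to a double bond, so the ring oxygen ends up as the ketone oxygen on C4. C6-C4 drops to a single bond. C3-C6 rises to a double bond. C3-O2 is drawn as a double bond on both sides, and C3 ends up as the ketene carbon, double-bonded to both C6 and O2.

The product side is an open chain: the aryl group on C4, then C6 with its hydrogen, then C3, then O2.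

Counted from the minimum at the reactant end of the path, the energies are electronic, at B3LYP-D3(BJ)/def2-SVP in the gas phase; how far a bond has come is measured by the share made of its change in Wiberg bond order from end to end of the path. 28.3 kcal/mol up to the saddle point, +19.0 kcal/mol from end to end of the path. The saddle point in numbers: O5-C1 2.08 Å (bond order 0.24) and C1-C3 2.08 Å (bond order 0.36). There the two breaking bonds have come 67% of their way on the mean; in its class, 158 steps computed alike, the median is 69% and eight of ten lie between 65% and 74%: this step lies inside that span. Cut in two at their median reaction energy, +18.8 kcal/mol, these steps part so: the less uphill half has its saddle points at a median of 67%, the other half at 72%: in this class the bonds have come less far at the saddle points of the less uphill steps; this step is of the more uphill half. Three classes computed alike, in the order of their median reaction energies, each with that median and with the median of how far the bonds have come at its saddle points: 65 steps of the kind a loss of carbon dioxide from a dioxazolone to an isocyanate (the Lossen type): -46.0 kcal/mol, 45%; 2,117 steps of the kind a Claisen-type [3,3]-sigmatropic rearrangement of an allyl vinyl or allyl aryl ether, sulfide or amine: -16.3 kcal/mol, 44%; this step's own class, 158 steps: +18.8 kcal/mol, 69%. Over the steps of this step's class the bond in O5-C1's place is the further along at the saddle point in 78 of every 100, the one in C1-C3's place in 0; in 22 the two are level or no call can be made; in this step O5-C1 is the further along. A next step of this step's class has 5 points to allow for around the class's median: eight of ten or more of its steps keep within that; less far the less uphill that next step is.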